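The bonds to be made and broken, read by their labels from `Br[CH2:4][C:5]([CH:7]=[N+:3]=[N-:1])=[O:6]>>[N:1]#[N:3].Br[CH2:4][CH:7]=[C:5]=[O:6]`, are C4-C7, which forms, and C4-C5 and C7-N3, which break. The step drawn here, read from left to right, is a Wolff rearrangement. The reactant `[N-:1]=[N+:3]=[CH:7][C:5](=[O:6])[CH2:4]Br` is a ketone: C5 carries the carbonyl oxygen O6 and stands between two carbons. One of these, C4, is a methylene carbon bearing the bromine. The other, C7, bears one hydrogen and the diazo group, in which N3 has the formal positive charge and the terminal N1 the formal negative charge. N3 and N1 depart as dinitrogen, `N#N`, joined by a triple bond. The product `[O:6]=[C:5]=[CH:7][CH2:4]Br` is a ketene. C5-C7 rises to a double bond; C5 now bears only C7 and O6, and C7 bears C4 and one hydrogen. Counted from the reactant at its lowest located minimum: electronic energies, gas phase, geometries from B3LYP-D3(BJ)/def2-SVP throughout. This step's barrier is 46.7 kcal/mol at B3LYP-D3(BJ)/def2-SVP and 40.9 kcal/mol at B3LYP-D3(BJ)/def2-TZVP: it moves by -5.8 kcal/mol. The class's own record, 107 steps computed alike: a median move of -5.7 kcal/mol, eight of ten from -6.2 kcal/mol to -4.9 kcal/mol: this step lies inside that span. For a next step computed alike expect the barrier at B3LYP-D3(BJ)/def2-TZVP within 0.8 kcal/mol of its barrier at B3LYP-D3(BJ)/def2-SVP plus the class's median: the sum lay that near in eight of ten or more of the steps counted. With nothing added this step's barriers at B3LYP-D3(BJ)/def2-SVP and at B3LYP-D3(BJ)/def2-TZVP lie 5.8 kcal/mol apart; the class's median added gives a sum of 41.0 kcal/mol, 0.1 kcal/mol away: within the allowance. This step is itself among the 107 steps counted.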